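I look at the bonds first, on the step as drawn: `C[Si](C)(C)[C@@H:4]1[C:3](=O)[CH:5]=[C:6]1Br>>C[Si](C)(C)/[CH:4]=[C:6](/Br)[CH:5]=[C:3]=O`. C3-C4 breaks. That is the one bond the drawing takes apart, and it is a ring bond. The ring as drawn has four carbon atoms. C3 carries the carbonyl oxygen. C4 carries the trimethylsilyl group and a hydrogen. C6 carries the bromine. Then the drawing changes around the ring. C3-C5 rises to a double bond. C6-C4 rises to a double bond. C5-C6 drops to a single bond.

As drawn, from left to right, this step is an electrocyclic ring opening of a cyclobutenone to a vinylketene.

That settles the change in the drawing, and now I need the questions. How high is the saddle point above the start? What do I mean by "the barrier" when one saddle point can carry several numbers? How far does that number move when I change the method? Where does the other end of the path lie against the start?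

A barrier is a difference of two energies. I have to name the energy, the zero and the method before I quote one. I settle that now: unless the sentence names something else, read every energy as electronic energy at ωB97M-V/def2-TZVP on geometries from B3LYP-D3(BJ)/def2-SVP in the gas phase and every barrier as measured from the reactant at its lowest located minimum.

The climb to the saddle point comes out as a 22.7 kcal/mol barrier at ωB97M-V/def2-TZVP//B3LYP-D3(BJ)/def2-SVP in the gas phase, in electronic energy, above the reactant at its lowest located minimum.

Next I hold the structures still and swap the method for the energy. With the saddle point and the minima on both sides kept as optimised at B3LYP-D3(BJ)/def2-SVP, the barrier in electronic energy above the reactant at its lowest located minimum in the gas phase comes to 19.7 kcal/mol at B3LYP-D3(BJ)/def2-SVP, 19.2 kcal/mol at B3LYP-D3(BJ)/6-31G(d), 23.0 kcal/mol at PBE0-D3(BJ)/def2-SVP, 21.0 kcal/mol at PBE0-D3(BJ)/def2-TZVP and 22.7 kcal/mol at ωB97M-V/def2-TZVP.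

That is one number per method. I still want each one's distance from the value on the geometry's own method, so I take them one at a time.

I begin with the swap of basis set. In electronic energy in the gas phase, the change from B3LYP-D3(BJ)/def2-SVP to B3LYP-D3(BJ)/6-31G(d)//B3LYP-D3(BJ)/def2-SVP moves the barrier, counted from the reactant at its lowest located minimum, by 0.5 kcal/mol: the two values count as about the same.

I move on to the second functional. In electronic energy in the gas phase, the change from B3LYP-D3(BJ)/def2-SVP to PBE0-D3(BJ)/def2-SVP//B3LYP-D3(BJ)/def2-SVP raises the barrier, counted from the reactant at its lowest located minimum, by 3.3 kcal/mol.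

One more swap remains on that functional. In electronic energy in the gas phase, the change from B3LYP-D3(BJ)/def2-SVP to PBE0-D3(BJ)/def2-TZVP//B3LYP-D3(BJ)/def2-SVP raises the barrier, counted from the reactant at its lowest located minimum, by 1.3 kcal/mol.

Where does the step lead? It leads to the open chain with its ketene end at C3.

The step has a reaction energy of 0.5 kcal/mol at ωB97M-V/def2-TZVP//B3LYP-D3(BJ)/def2-SVP in the gas phase, in electronic energy, between the minima at the two ends of the path.

It also has a reaction energy of -1.2 kcal/mol at B3LYP-D3(BJ)/def2-SVP in the gas phase, in electronic energy, between the minima at the two ends of the path.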